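A: The forecaster could see the structures and the bonds that change, along with the level, the medium and what was asked. It could see no number from the calculation. The step as drawn is `FC(F)(F)Oc1ccc([C:6]([O:5][CH2:8][CH:3]=[CH2:7])=[S:1])cc1>>FC(F)(F)Oc1ccc([C:6](=[O:5])[S:1][CH2:7][CH:3]=[CH2:8])cc1`.

B: What name does that step carry?

A: As drawn, from left to right, this step is a concerted [3,3] rearrangement of an O-allylic thiono compound to the S-allylic thiolo compound.

B: Read the drawing for me, atom by atom.

A: On the left, C6 holds the aryl ring with its trifluoromethoxy group, a double bond to S1 and a single bond to O5. O5 carries the allyl chain through C8, and C3 and C7 share the double bond of that chain. On the right, S1-C7 forms and O5-C8 breaks. S1-C6 drops to a single bond, C6-O5 rises to a double bond, C3-C7 drops to a single bond and C8-C3 rises to a double bond. The six atoms S1, C6, O5, C8, C3 and C7 make up the ring in which the bonds form and break. The path at issue takes that ring through a boat, with the six atoms lying roughly as in the boat form of cyclohexane.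

B: What did the forecaster make of the driving force?

A: The forecaster reasoned that a carbon-oxygen double bond plus a carbon-sulfur single bond should be much more stable than a carbon-sulfur double bond plus a carbon-oxygen single bond. The forecaster concluded that the transition state should be early, since so strongly downhill a shift should resemble its reactant.

B: And the two bonds at that point?

A: It expected O5-C8 to be only modestly stretched. It expected S1-C7 to be still long, given the larger covalent radius of sulfur. The forecaster concluded with one distance for each bond.

B: What about the height of the barrier?

A: It reasoned that the boat would add to the intrinsic barrier of the shift through eclipsing. It also expected the trifluoromethoxy group to lower the barrier a little by favouring heterolytic character in the breaking bond. The forecaster judged a single figure from those two thoughts.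

B: Now the calculation. What does the saddle point look like as a stationary point?

A: It has a single imaginary frequency of 419i cm-1, and the path runs in one stage.

B: Then the energies.

A: What follows is electronic energy at ωB97X-D/def2-SVP on geometries from B3LYP-D3(BJ)/def2-SVP in the gas phase wherever nothing else is named, with each barrier counted from the reactant at its lowest located minimum.

B: What does the step deliver overall?

A: The calculation has a -10.5 kcal/mol reaction energy in electronic energy between the separate, relaxed molecules of the two sides at ωB97X-D/def2-SVP//B3LYP-D3(BJ)/def2-SVP in the gas phase.

B: And the climb?

A: The barrier in electronic energy above the reactant at its lowest located minimum in the gas phase, always with the saddle point and the minima on both sides as optimised at B3LYP-D3(BJ)/def2-SVP, comes to 27.7 kcal/mol at B3LYP-D3(BJ)/def2-SVP, 33.9 kcal/mol at M06-2X/def2-TZVP, 29.2 kcal/mol at PBE0-D3(BJ)/def2-TZVP, 32.5 kcal/mol at ωB97M-V/def2-TZVP and 33.8 kcal/mol at ωB97X-D/def2-SVP. The blind forecast of 31.0 kcal/mol for the barrier in electronic energy above the reactant at its lowest located minimum at ωB97X-D/def2-SVP//B3LYP-D3(BJ)/def2-SVP in the gas phase was 2.8 kcal/mol too low.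

B: On to the geometry, starting with the sulfur side.

A: The new bond ends the path with an S1-C7 distance of 1.84 Å at the product end of the path. Then comes an S1-C7 distance of 2.55 Å at the transition state. The forecast of 2.55 Å for S1-C7 was exactly right, which counts as a hit.

B: The oxygen side?

A: The path opens with an O5-C8 distance of 1.44 Å at the reactant end of the path. Then comes an O5-C8 distance of 1.90 Å at the transition state. The forecast of 2.05 Å for O5-C8 was 0.15 Å too long, which counts as a hit.

B: What do the electrons say about those two bonds?

A: The charges are IAO charges and the bond orders are of Wiberg's kind, in the IAO basis, at B3LYP-D3(BJ)/def2-SVP. The structure has S1-C7 with a bond order of 0.32 at the transition state and O5-C8 with a bond order of 0.43. Around C6 it has C6-O5 with a bond order of 1.43 and S1-C6 with a bond order of 1.38. Along the allyl carbons it has C8-C3 with a bond order of 1.35 and C3-C7 with a bond order of 1.54.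

B: And the charges on the two atoms that change partners?

A: For the oxygen there is a charge of -0.30 e on O5 at the reactant end of the path, then a charge of -0.39 e on O5 at the transition state. For the terminal carbon there is a charge of -0.26 e on C7 at the reactant end of the path, then a charge of -0.18 e on C7 at the transition state.

B: Which motion carries the system over the saddle?

A: Of the stretching of the two forming and breaking bonds in the imaginary mode, S1-C7 makes up 26%, and of the stretching of the two forming and breaking bonds in the imaginary mode, O5-C8 makes up 74%.

B: How far along are the two bonds, then?

A: S1-C7 has covered 33% of the way to its product bond order at the transition state, and O5-C8 has covered 52% of the way to its product bond order. The two forming and breaking bonds have made 43% of their change in bond order on average, and the calculation has a synchronicity of 0.78 at the transition state. The blind forecast that the transition state would be early does not hold: the transition state is central.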